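Here is the step, `CCC1(C[C@@H](OC1=O)C[N:9]1CCc2c(C1)cccc2)CC.C[CH2:3][Br:4]>>CCC1(CC)C[C@H](C[N@@+:9]2([CH2:3]C)CCc3ccccc3C2)OC1=O.[Br-:4]`: how high is its barrier, and what do N9-C3 and C3-Br4 look like at the transition state?

Good question, so let us go slowly. On seeing these structures, the forecaster reasoned that two neutral partners would have to become a pair of separated ions. It argued that only the attraction within that pair would offset the cost of creating the charges.

Look at the drawing with that in mind. The substrate carries a six-membered ring fused to a benzene ring, and it also carries a five-membered lactone ring. Two bonds change: N9-C3 forms and C3-Br4 breaks. In the product N9 bears a formal positive charge and Br4 is a bromide ion.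

Now back to the forecast, one factor at a time. The forecaster judged that N9 would be a reasonably basic nitrogen. It assumed that the nearby ring oxygen and ester group would slightly reduce its nucleophilicity. The forecaster expected the methyl group on C3 to add a further cost. It reasoned that bromide would be a good leaving group and would help. From these factors the forecaster inferred a figure for the barrier.

For the geometry, the forecaster expected C3-Br4 to be strongly stretched at the saddle point, because bromide should carry much of a negative charge there. It reasoned that the groups around the tertiary nitrogen should keep N9-C3 from getting very short.

In kind, the step is a displacement of halide from an alkyl halide by a tertiary amine.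

OrbMol v2 (a neural network potential) supplied both geometries and energies.

The measure is gas-phase electronic energy, from the two partners' complex, where nothing else is named.

I will take the results one item at a time, the barrier and then the bonds. For this step the calculation arrives at a barrier that comes to 29.2 kcal/mol. The blind forecast of 27.0 kcal/mol for the barrier proved 2.2 kcal/mol too low. The path began from a single starting conformer.

Next comes the saddle point itself. GFN2-xTB supplied the Wiberg bond orders and the charges. The optimised structure there has an N9-C3 bond order of 0.35 at the saddle, beside a C3-Br4 bond order of 0.52.

Now the lengths, with the breaking bond taken up here. The reactants show C3-Br4 measuring 1.96 Å at the path's start, and the saddle point shows C3-Br4 of length 2.55 Å at the saddle. The guess of 2.48 Å for C3-Br4 came out 0.07 Å too short.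

The forming bond remains. The product has N9-C3 at 1.52 Å at the end of the path, and the computed saddle point has N9-C3 of length 1.99 Å at the transition state. The forecast of 2.10 Å for N9-C3 lay 0.11 Å too long. The potential stands in for ωB97M-V/def2-TZVPD.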